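The question is which bonds change in the step `N#CC[N:7]=[N+:2]=[N-:4].C[C:9]([N+](=O)[O-])=[CH2:3]>>C[C@@:9]1([N+](=O)[O-])[N:7](CC#N)[N:2]=[N:4][CH2:3]1`, and how high its barrier is.

The bonds change in a ring of five reacting atoms at the saddle point: N7, N2 and N4 of the azide, then C3 and C9 of the alkene. Going round, N7 is bonded to N2 and N2 to N4, N4 is the atom that bonds to C3, C3 is bonded to C9, and C9 is the atom that bonds to N7, which closes the circuit.

In the azide, N7 carries the cyanomethyl group and is drawn with a double bond to N2, which bears the formal positive charge. N2 is drawn with a double bond to the end atom N4, which bears the formal negative charge. In the alkene, C9 carries a methyl group and a nitro group and is drawn with a double bond to the methylene end C3. The cyano group and the nitro group stand outside the circuit and are drawn alike on both sides of the arrow.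

Two bonds must form, one at each end of the azide. The substituted end N7 bonds to the substituted end C9, and N4 bonds to the methylene carbon C3: N7-C9 forms and N4-C3 forms in the same step. N7-N2 drops to a single bond, and C9-C3 drops to a single bond. N2-N4 is drawn double on both sides of the arrow.

The product as drawn is a five-membered ring of three nitrogens and two carbons, in the order N7, N2, N4, C3, C9. The formal charges on N2 and N4 are gone there, and N7 is a neutral ring nitrogen that still carries the cyanomethyl group. C9 is a stereocentre bearing the methyl group, the nitro group, N7 and C3, and C3 is a ring methylene.

Each number in a solvent rests on single points at the gas-phase geometries, in electronic energy at B3LYP-D3(BJ)/def2-SVP, and is set against the gas phase; the barrier is counted from the complex of the two partners; up to 0.5 kcal/mol counts as about the same. The calculation finds a barrier of 20.6 kcal/mol in the gas phase for this step. For acetonitrile, the conductor-like model lowers the barrier by 0.9 kcal/mol; SMD lowers it by 1.5 kcal/mol. For toluene, the conductor-like model lowers the barrier by 0.4 kcal/mol; SMD lowers it by 0.9 kcal/mol: the first counts as about the same as in the gas phase. Between the two solvents in the conductor-like model the barrier differs by 0.5 kcal/mol, which counts as about the same. By charge is meant the IAO charge.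

The labelled atoms are N7, N2 and N4 of the azide and C3 and C9 of the alkene as drawn: at them N7-C9 and N4-C3 form, and N7-N2 and C9-C3 drop to single bonds. Signs aside, the labelled atoms bear 0.22 e less charge at the transition state than at the reactant end of the path. Take 100 steps computed alike whose labelled atoms bear over 0.10 e less charge, signs aside, at the transition state: acetonitrile in the conductor-like model lowers the barrier in 31 of them, leaves it about the same in 36 and raises it in 33; this step is among the 31 with the lower barrier; in SMD acetonitrile lowers this step's barrier.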